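What does it take to move a hydroxymethyl carbon from one end of a five-atom chain to the other? That is the job in `[H]/N=[C:9](\[N:1]=[NH+:7]/[CH2-:5])[CH2:2]O>>N=[C:9]=[N:1][NH:7][CH2:5][CH2:2]O`.

Read the reactant `[H]/N=[C:9](\[N:1]=[NH+:7]/[CH2-:5])[CH2:2]O` as drawn. C9 carries an imine nitrogen, the hydroxymethyl carbon C2, and N1. From N1 the chain runs on to N7, which bears a hydrogen and a formal positive charge, and then to the terminal methylene C5, which bears the formal negative charge. In the product `N=[C:9]=[N:1][NH:7][CH2:5][CH2:2]O` C2 sits on C5, and C9 is left with two nitrogens only, each drawn with a double bond to it. So two bonds carry the step: C2-C9 breaks and C2-C5 forms. Around them the drawing changes too. N1-N7 drops to a single bond, and N1-C9 rises to a double bond. The atoms C2, C9, N1, N7 and C5 close a ring of five at the transition state, with C2 held between its old partner and its new one.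

How is C2 held there? The calculation gives a geometry in which C2-C5 at the transition state, 2.20 Å, is longer than C2-C9, 2.10 Å. Lengths alone do not say how much bonding remains, so the bond orders are the next thing to ask for; bond orders are Wiberg bond orders in the IAO basis and charges are IAO charges, at B3LYP-D3(BJ)/def2-SVP on the data set's geometries. For the two bonds to C2 the calculation gives a bond order of 0.41 for C2-C9 at the transition state and a bond order of 0.42 for C2-C5. On how far each has come: C2-C9 has made 57% of its change in bond order, and C2-C5 has made 42% of its change in bond order. Where does that place the saddle point between the two sides? On average, the two forming and breaking bonds have made 49% of their change in bond order on average, and the saddle point is central.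

What about the two bonds of the chain that flank N1-N7? The calculation gives a bond order of 1.31 for C5-N7 at the transition state and a bond order of 1.51 for N1-C9.

Does the migrating carbon carry charge while it sits between C9 and C5? The calculation puts -0.12 e on C2, with -0.19 e on C5 and 0.22 e on C9.

Now the cost. A word on the energies: what follows is electronic energy at B3LYP-D3/TZVP in the gas phase wherever nothing else is named, with each barrier counted from the reactant as the data set optimised it on its own. The RGD1 data set gives the energies, at B3LYP-D3/TZVP; ours, on the set's geometries, are the bond orders and charges, at B3LYP-D3(BJ)/def2-SVP; the set assigned the saddle point to this reaction with a trained classifier, and it reports no path followed from it at a DFT level. The data set lists this step in the opposite direction: the side told here as the reactant is the one that it lists as the product, and the barrier told here is counted from the data set's own energies of the saddle point and of that side.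

How high is the climb with one carbon-carbon bond given up while the other is made? The calculation gives a barrier of 49.3 kcal/mol in electronic energy at B3LYP-D3/TZVP in the gas phase (above the reactant as the data set optimised it on its own). How do the two sides compare? The calculation gives a reaction energy in electronic energy at B3LYP-D3/TZVP in the gas phase (between the molecules of the two sides, each as the data set optimised it on its own) that comes to -11.3 kcal/mol. For the way back the calculation gives a reverse barrier in electronic energy at B3LYP-D3/TZVP in the gas phase (above the product as the data set optimised it on its own) that comes to 60.6 kcal/mol.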